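The reactant end of the path holds the sulfoxide `COCCC[C:3](C)([CH3:8])[S@:7](C)=[O:2]`. Here C3 bears three carbon groups and S7: a methyl group, the methoxypropyl chain and C8, a second methyl carbon that holds H8. S7 carries a methyl group of its own and is double-bonded to O2, and O2 carries no hydrogen. The drawn bonds link H8 through C8, C3 and S7 to O2.

The step as drawn takes this one molecule to two: `COCCC[C:3](C)([CH3:8])[S@:7](C)=[O:2]>>COCCC[C:3](C)=[CH2:8].C[S:7][OH:2]`. As drawn, from left to right, this step is a sulfoxide syn elimination. Comparing the two sides gives one bond that forms and two that break. H8-O2 forms; H8-C8 and C3-S7 break. C8-C3 rises to a double bond, and S7 is left with its methyl group and a single bond to O2. On the product side, `COCCC[C:3](C)=[CH2:8]` carries the methoxypropyl chain and a methyl group on C3, and `C[S:7][OH:2]` has the former H8 on O2. The atoms that take part are thus H8, C8, C3, S7 and O2. The methoxypropyl chain and the methyl groups stand outside these changes as drawn. The drawing leaves open how high the path climbs and how the three bonds are timed against one another.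

Unless the sentence names something else, read every energy as electronic energy at B3LYP-D3(BJ)/def2-SVP in the gas phase and every barrier as measured from the minimum at the reactant end of the path. By bond order is meant the Wiberg bond order in the IAO basis, by charge the IAO charge. Three distances carry the account, each with its bond order: H8-O2, H8-C8 and C3-S7. 4% of the way along the stretch of the path in which the bonds change, the electronic energy at B3LYP-D3(BJ)/def2-SVP in the gas phase lies 6.5 kcal/mol above the minimum at the reactant end of the path; H8-O2 measures 2.01 Å (bond order 0.05), H8-C8 measures 1.11 Å (0.90), C3-S7 measures 2.03 Å (0.73).

The path runs in one stage. Attention then moves to the top of the climb. Where does the transition state lie? The transition state is reached at 59% of the stretch of the path in which the bonds change. The calculation gives a 21.7 kcal/mol barrier in electronic energy above the minimum at the reactant end of the path at B3LYP-D3(BJ)/def2-SVP in the gas phase for that saddle point. Beside it stands a 34.1 kcal/mol barrier in electronic energy above the minimum at the reactant end of the path at ωB97M-V/def2-TZVP//B3LYP-D3(BJ)/def2-SVP in the gas phase. How far have the three forming and breaking bonds come there? The three forming and breaking bonds have made 51% of their change in bond order at the transition state, on average: by that measure (under 40% early, over 60% late) it is central; where it lies on the way, in per cent of the stretch, is another measure.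

Do H8-C8 and H8-O2 change together or one after the other? Along the path H8-C8 and H8-O2 change together. H8-C8 has made half of its change by 59% of the stretch of the path in which the bonds change, and H8-O2 has made half of its change by 59% of that stretch. At the transition state, H8-C8 and H8-O2 are about equally far along. And C3-S7, the other bond that breaks? C3-S7 has made half of its change by 56% of the stretch of the path in which the bonds change.

Toward the close of the stretch, the atoms to watch are H8, O2, C8 and S7. 98% of the way along the stretch of the path in which the bonds change, the electronic energy at B3LYP-D3(BJ)/def2-SVP in the gas phase lies 7.8 kcal/mol above the minimum at the reactant end of the path; H8-O2 measures 0.99 Å (bond order 0.78), H8-C8 measures 1.89 Å (0.08), C3-S7 measures 2.85 Å (0.06). From the point at 98% of that stretch the energy has 5.1 kcal/mol yet to fall to the minimum at the product end of the path. The step has a reaction energy that comes to 2.7 kcal/mol in electronic energy between the minima at the two ends of the path at B3LYP-D3(BJ)/def2-SVP in the gas phase. The def2-SVP basis is too small for the bonds of oxidised sulfur. With the geometries unchanged, a better level, ωB97M-V/def2-TZVP, gives this step a reaction energy of +11.0 kcal/mol.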